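`O[N:2]=[CH2:6].C[CH2:8][CH2:4]N`

A hydroxyl group sits on N2 of the oxime `C=NO`, an amino group sits on C4 of the amine `C[CH2:8][CH2:4]N`, and a methyl group sits on C8, the neighbour of C4: `O[N:2]=[CH2:6].C[CH2:8][CH2:4]N>>O[NH:2][CH3:6].C/[CH:8]=[CH:4]/N`. In this step, as in every member of its class, a carbon-hydrogen bond forms, a hydrogen-nitrogen bond forms, two carbon-hydrogen bonds break, a carbon-carbon single bond becomes a double bond and a carbon-nitrogen double bond becomes a single bond; the members are steps that start from two molecules, all from a public data set and recomputed here. Of a structure only the changing bonds, and which of them have an atom in common, decide on membership; 9 non-hydrogen atoms is the largest member's size. The oxime is formaldoxime, and its C6 is a methylene carbon joined to N2 by the one double bond of the molecule. The amine is propylamine, a saturated chain in which C4 and C8 are adjacent methylene carbons. H4 is the reacting hydrogen on C4, and H8 is the reacting hydrogen on C8. The C4-H4 bond breaks and the C6-H4 bond forms. The C8-H8 bond breaks and the N2-H8 bond forms. In the same step, C4-C8 rises to a double bond and C6-N2 drops to a single bond. At the saddle point the reacting atoms form a ring of six atoms: N2, C6, H4, C4, C8 and H8, in that order. In the product `[CH3:6][NH:2]O`, C6 is a methyl carbon and N2 bears a new hydrogen. In the product `C/[CH:8]=[CH:4]/N`, the new double bond joins C4, with its amino group, to C8, with its methyl group, and these two groups are drawn trans. Both barriers count from the separated molecules, at B3LYP-D3(BJ)/def2-SVP in the gas phase, with geometries and harmonic frequencies of that level; in this class two molecules meet at the saddle point. No vibration is ever at rest; what all of them keep at absolute zero is the zero-point energy, and its change enters the barrier. -1.9 kcal/mol: that is the correction of this step, whose barrier is 37.2 kcal/mol in electronic energy and 35.3 kcal/mol with zero-point energy. -3.1 kcal/mol is the median correction over 43 of the class's steps, and -3.8 kcal/mol to -2.5 kcal/mol holds four in five of them; the step told here lies over that range. With only the electronic barrier of a further step in hand: take off 3.1 kcal/mol, keep 0.7 kcal/mol as margin; at least four of five counted steps lay inside. What the median correction gives here, 34.1 kcal/mol, misses the computed 35.3 kcal/mol by 1.2 kcal/mol: outside the margin. On the same geometries the more reliable ωB97M-V/def2-TZVP gives this step an electronic barrier of 49.6 kcal/mol.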